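What can be read off the drawings before any energy is named? One reaction is `CC(C)(C)[N:9]=[N+:7]=[N-:8].FC[C:5]#[CH:1]>>CC(C)(C)[n:9]1[n:7][n:8][c:5](CF)[cH:1]1`, with a tert-butyl group on N9. The other is `C=C[N:9]=[N+:7]=[N-:8].FC[C:5]#[CH:1]>>C=C[n:9]1[n:7][n:8][c:5](CF)[cH:1]1`, with a vinyl group on N9. The partner in both is the alkyne `[CH:1]#[C:5]CF`, which carries a fluoromethyl group on C5 and a hydrogen on C1. Two bonds form, N9-C1 and N8-C5. The product `CC(C)(C)[n:9]1[cH:1][c:5](CF)[n:8][n:7]1` holds a ring of five atoms, and so does its vinyl counterpart `C=C[n:9]1[cH:1][c:5](CF)[n:8][n:7]1`. The changed group sits directly on an atom that gains a bond, while N8, at the other end of the azide chain, carries no substituent in either reaction.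

What should such a change do? From the structures alone, the tert-butyl group would be expected to stand in the way of N9 as that atom approaches C1. The forecaster reasoned that the tert-butyl azide would also give up some flexibility on the way. The forecaster pictured the vinyl group as small and planar, with almost no penalty at N9. It reasoned that conjugation should lower the azide's unoccupied orbitals and improve their interaction with the occupied orbitals of the alkyne. It also expected the vinyl group to stay conjugated along the path, with only a moderate loss of that conjugation. The forecaster concluded that the vinyl member would have the lower barrier, and it guessed a figure for the gap.

What follows is electronic energy at ωB97M-V/def2-TZVP on geometries from B3LYP-D3(BJ)/def2-SVP in the gas phase, with each barrier counted from the separated molecules, wherever nothing else is named. The blind forecast that the vinyl member would have the lower barrier holds: the barrier in electronic energy above the separated molecules at ωB97M-V/def2-TZVP//B3LYP-D3(BJ)/def2-SVP in the gas phase for the tert-butyl member, 19.6 kcal/mol, is higher than that for the vinyl member, 18.4 kcal/mol. In the calculation, the barrier in electronic energy above the separated molecules at ωB97M-V/def2-TZVP//B3LYP-D3(BJ)/def2-SVP in the gas phase of the tert-butyl member lies 1.2 kcal/mol above that of the vinyl member. On the width of that gap, the blind forecast of 2.0 kcal/mol for the gap by which the vinyl member would lie below the other, both barriers taken in electronic energy above the separated molecules at ωB97M-V/def2-TZVP//B3LYP-D3(BJ)/def2-SVP in the gas phase, came out 0.8 kcal/mol too large, which counts as a hit.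

What do the two transition states look like, then? Charges are IAO charges and bond orders are Wiberg bond orders in the IAO basis, at B3LYP-D3(BJ)/def2-SVP. The changed group stands on N9, and the bond to ask about is N9-C1. How does it compare with N8-C5 within each member? At the transition state of the tert-butyl member, N9-C1 and N8-C5 are about equally far along, and N9-C1 and N8-C5 are about equally far along at the transition state of the vinyl member. Across the pair, the two members are about the same in the share of its change in bond order that N9-C1 has made, the share of its change in bond order that N8-C5 has made, the charge on N8, the charge on C1 and the charge on C5, all at the transition state. As for the position on the path, the transition state is early in both members.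

Does anything at the saddle point set the two apart? At the atom that carries the changed group, the charge on N9 at the transition state of the tert-butyl member, -0.21 e, is more negative than that at the transition state of the vinyl member, -0.16 e.

And where does each path end? For the two products, the reaction energy in electronic energy between the separate, relaxed molecules of the two sides at ωB97M-V/def2-TZVP//B3LYP-D3(BJ)/def2-SVP in the gas phase for the vinyl member, -74.4 kcal/mol, is higher than that for the tert-butyl member, -76.3 kcal/mol.

One last question remains: what barriers come from the method that supplied the geometries? The barrier in electronic energy above the separated molecules at B3LYP-D3(BJ)/def2-SVP in the gas phase for the vinyl member, 12.2 kcal/mol, is lower than that for the tert-butyl member, 14.2 kcal/mol.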